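How far along its path does the saddle point of this step lie, and where does that stand among steps of its kind?

Let us begin at the reactant end of the path, before any bond has started to change. The step as drawn is `C[C+]([CH:8]=[CH2:7])[C:6](Cl)=[CH2:1]>>CC1=[C:6](Cl)[CH2:1][CH2:7][CH+:8]1`.

The step drawn here, read from left to right, is a 4 pi electrocyclic ring closure of a pentadienyl cation.

Now take the reactant, `[CH2:7]=[CH:8][C+](C)[C:6](=[CH2:1])Cl`, atom by atom. Its chain of five carbons runs C7, C8, a central carbon that has no label, C6 and C1. The central carbon carries the formal positive charge and a methyl group. On one side of it stands C8, which carries one hydrogen and is double-bonded to C7. On the other side stands C6, which carries the chlorine and is double-bonded to C1. C7 and C1 are the two methylene ends of the chain, and each has two hydrogens.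

So the two atoms at the ends of the chain bear hydrogens alone, and the other groups sit on the inner atoms. The chlorine stands on C6, right next to C1. C7 has C8 as its neighbour, with a hydrogen on it. The methyl group stands on the central carbon, two bonds away from each end.

Now for the bonds. One new bond, C7-C1, forms between the two ends, so the chain closes on itself. C7-C8 drops to a single bond, and C6-C1 drops to a single bond.

The product, `CC1=[C:6](Cl)[CH2:1][CH2:7][CH+:8]1`, is a five-membered carbon ring. Reading around it from the methyl-bearing carbon, we meet C6, C1, C7 and C8, and C8 closes the ring back onto the methyl-bearing carbon. The ring double bond is drawn between the methyl-bearing carbon and C6, and the chlorine is still on C6. C1 and C7 are now neighbouring ring methylene groups, with two hydrogens each, as they had in the reactant. The formal positive charge is drawn on C8, which keeps its one hydrogen.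

Counted from the minimum at the reactant end of the path, the energies are electronic, at B3LYP-D3(BJ)/def2-SVP in the gas phase; how far a bond has come is measured by the share made of its change in Wiberg bond order from end to end of the path.

The barrier comes to 5.2 kcal/mol, the reaction energy to -30.4 kcal/mol.

At the saddle point C7-C1 measures 2.35 Å (bond order 0.33).

There the forming bond has come 26% of its way; in its class, 180 steps computed alike, the median is 29% and eight of ten lie between 21% and 43%: this step lies inside that span.

Halved at the median of their reaction energies, -21.1 kcal/mol, these steps show a median of 25% at the saddle points of the more downhill half and of 38% in the other half: in this class the bonds have come less far at the saddle points of the more downhill steps; this step is of the more downhill half.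

Three classes, computed alike and ordered by their median reaction energies, each with that median and, behind it, the median of how far the bonds have come at its saddle points: a transfer of two hydrogens from a dihydroarene to an alkene, drawn as one step, 33 steps: -39.0 kcal/mol, 40%; this step's class, 180 steps: -21.1 kcal/mol, 29%; a retro-Diels-Alder loss of an alkene from a bicyclooctadiene to an arene, 114 steps: -5.2 kcal/mol, 51%.

In this step's class the bonds have come within 14 points of the class's median in eight of ten or more of the steps: so much to allow for on a next step of the class; less far the more downhill that next step is.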